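`[C-:4]#[O+:1].NC(=O)[C:3](=O)[NH2:7]`

Which bonds have to be made and broken among C3, C4, N7 and O1 in `[C-:4]#[O+:1].NC(=O)[C:3](=O)[NH2:7]>>NC(=O)[C:3](=O)[C:4](=[O:1])[NH2:7]`? What changes in this step is this: a carbon-carbon bond forms, a carbon-nitrogen bond forms, a carbon-nitrogen bond breaks and a carbon-oxygen triple bond becomes a double bond; the class of this step holds steps that start from two molecules, taken from a public data set and computed anew, that share one pattern of such changes with it. The sorting looks at the changing bonds and at which of them share an atom, at nothing beyond in the molecules; the members hold up to 10 non-hydrogen atoms.

Start with the two molecules. What is the small one? It is carbon monoxide, just C4 and O1, with the formal negative charge on C4 and the formal positive charge on O1. The other is oxamide: two amide carbons joined directly to each other, each with its own doubly bonded oxygen and its own amino group. You need to watch one of these two amide groups. Its carbon is C3, and its nitrogen is N7, which carries two hydrogens. Where does C4 go? It enters the link between C3 and N7: C3-N7 breaks, C4-C3 forms and C4-N7 forms, all in the same step. At the saddle point three of the four labelled atoms form a ring, and the other lies outside it. What is new in the product? You now have a chain of three carbonyl carbons: C3 is a ketone carbon between two amide carbons, and C4 is an amide carbon bearing doubly bonded O1 and the amino nitrogen N7.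

Geometries from B3LYP-D3(BJ)/def2-SVP; on them electronic energies in the gas phase, barriers from the separated molecules. At B3LYP-D3(BJ)/def2-SVP this step's barrier is 56.5 kcal/mol, at ωB97M-V/def2-TZVP 62.7 kcal/mol: a move by +6.2 kcal/mol. That move has a median of +8.7 kcal/mol in its class (68 steps computed alike) and runs from +6.4 kcal/mol to +11.5 kcal/mol in eight of ten: this step lies under the lower end of that span. Take the barrier at B3LYP-D3(BJ)/def2-SVP of a next step computed alike and add the median of its class; the barrier at ωB97M-V/def2-TZVP should lie within 2.8 kcal/mol of that: the sum lay that near in eight of ten or more of the steps counted. This step's own barriers, 56.5 kcal/mol at B3LYP-D3(BJ)/def2-SVP and 62.7 kcal/mol at ωB97M-V/def2-TZVP, differ by 6.2 kcal/mol; the class's median added gives a sum of 65.2 kcal/mol, 2.5 kcal/mol away: within the allowance; the allowance is the longer of the span's two sides from the median, so a step beyond the end nearer the median can still lie within the allowance. This step is one of the 68 steps counted.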